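The forecaster's first thought went to the charges in this drawing: `c1(-c2nnn(-c3cc(-c4ccccc4)c[n:5]c3)c2)ccc(C(O)=O)cc1.C=C[CH2:3][Br:8]>>c1(ccccc1)-c1cc(-n2cc(nn2)-c2ccc(cc2)C(=O)O)c[n+:5](c1)[CH2:3]C=C.[Br-:8]`. What happens here is a halide displacement at carbon by the ring nitrogen of a pyridine-type ring. I fix the bonds before anything else. N5 is the ring nitrogen. Its ring carries a phenyl group and a triazole ring as substituents. C3 is the methylene carbon of the allyl bromide, and it carries Br8. N5-C3 forms. C3-Br8 breaks. The products are a ring cation and bromide.

Now I follow the forecast, one step at a time. Neutral partners should become separated charges, with nothing to stabilise the ion pair. The forecaster reasoned that this would push the barrier up. The forecaster expected help from the allyl group. Its vinyl π system should spread electron density around C3 and lower the barrier. Bromide was thought to be a good leaving group. The triazolyl substituent should withdraw electron density by induction, and that would make N5 less nucleophilic. The forecaster judged the phenyl group roughly neutral. The large ring framework could spread the positive charge and offset part of that penalty. The forecaster inferred one figure for the barrier from these points.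

The lengths came next. The forecaster reasoned that the demand for charge separation would stretch C3-Br8 well beyond its normal length. N5-C3 should be fairly short at the saddle point.

Now I turn to the calculation. The origin of the energies and structures is the neural network potential OrbMol v2. For the energies, gas-phase electronic energy is meant, measured from the two partners' complex, if nothing else is said. I ask how high the step climbs. This step has a barrier of 32.3 kcal/mol. The blind forecast of 21.0 kcal/mol for the barrier proved 11.3 kcal/mol too low. The path began from a single starting conformer.

I move on to the geometry and take the two outer pictures. The reactant side shows a C3-Br8 length of 1.95 Å at the reactant end. The product side shows N5-C3 measuring 1.49 Å at the product end. Between them stands the saddle point, with an angle N5-C3-Br8 of 165° in the transition structure. I need one more convention here. Charges and Wiberg bond orders stem from GFN2-xTB. I read both changing bonds in that picture: the computation yields a bond order of 0.40 for N5-C3 in the transition state, beside a bond order of 0.40 for C3-Br8.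

I take the forming bond now. The optimised saddle point shows N5-C3 at 1.90 Å in the transition structure. The guess of 2.05 Å for N5-C3 ended up 0.15 Å too long. The breaking bond comes next, with C3-Br8 measuring 2.60 Å at the saddle point. The forecast of 2.50 Å for C3-Br8 came out 0.10 Å too short. The potential was built to copy ωB97M-V in def2-TZVPD.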